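A methylene arm on a five-membered ring and a chlorine on a benzene ring sit beside the moving bond in both molecules. In `C1CN(C)CCN1CCN[CH2:3][c:2]1cn([n:1][c:8]1-[c:5]1[c:7](Cl)ccc[cH:6]1)-c1c(F)cc(F)cc1`, case A, the five-membered ring is a pyrazole, with two adjacent nitrogens, and the bond C8-C5 ties it to a benzene ring. In `[c:12]1(c(Cl)c(F)c[cH:9][c:10]1-[c:14]1[n:15]([CH2:11]c2cnccc2)nn[n:16]1)Cl`, case B, the five-membered ring is a tetrazole, with four nitrogens and one carbon, and the bond C14-C10 ties it to a benzene ring. Each shows a biaryl-type turn through the plane. Both axes run from a carbon of the five-membered ring to a carbon of the benzene ring, and neither ring is fused to another. The source of the energies and coordinates is a neural network potential, OrbMol v2. Next to the axis of case A, C2 bears a methylene carbon, N1 is bare, C7 bears a chlorine and C6 bears a hydrogen. Of the four atoms beside the axis of case B, N15 bears a methylene carbon, N16 is bare, C12 bears a chlorine and C9 bears a hydrogen. The two sets correspond position by position, with one difference at the moving part: the methylene hangs from a ring carbon in case A and from a ring nitrogen in case B. Further out, the arm of case A continues through a nitrogen and a two-carbon chain to a six-membered ring with two nitrogens, one of them methylated, and a nitrogen of its pyrazole carries a benzene ring with two fluorines. The arm of case B ends in a pyridine ring, and its benzene ring carries a second chlorine and a fluorine. The molecules differ in more than the groups beside the axis. The atoms beside each axis meet in pairs as the rings turn. Going through the plane brings C2 of case A past C6 and N1 past C7. At the top of the barrier the twist about C8-C5 of case A comes to 3°; it is about 55° in the starting form and about 55° in the final form. On the edge where C2 of case A faces C6, the closest contact at the top of the barrier is H3···H6 at 2.06 Å. The turn in case B follows the same pairing of edges. In the flat form of case B N15 lines up with C9, and N16 with C12. The twist of one ring against the other of case B moves from about 65° through 0° at the top of the barrier to about 75°. Where N15 of case B passes C9, the nearest approach is H11···H9 at 1.98 Å. The potential aims to copy ωB97M-V in def2-TZVPD. The energies of both turns can now be set side by side. The scale is gas-phase electronic energy, from the starting form. The calculation shows a barrier of 4.2 kcal/mol for case A and a saddle point 10.0 kcal/mol above the start for case B. Each barrier comes from one starting conformer only. The end minus the start of case A is 0.2 kcal/mol, too little to call one the lower. The second minimum of case B sits 1.0 kcal/mol above the first. Which of the two turns costs the greater energy at the top? The barrier of case B is 5.8 kcal/mol higher than that of case A. That gap belongs to the paths computed here, with the pairings of atoms set out above. A single way over the top was found for each molecule, and more may exist.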